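A: The forecaster saw the two drawn structures, the bonds that change, the level and the medium, and no number of the calculation. The reactant is `C=[c:1]1[o+][c:7](C)[c:8](=[CH2:2])[n:4]1[CH2-:3]`, a five-membered ring with a formally positive oxygen between C1 and C7. The ring nitrogen N4 carries the formally negative methylene C3. The product is `C=[C:1]1O[C:7]1(C)[C:8](=[CH2:2])[N:4]=[CH2:3]`, with no formal charges.

B: What has to happen between the two drawings?

A: C7-C1 forms, so a three-membered ring with the oxygen closes. C1-N4 breaks, which opens the five-membered ring. N4 and C3 are drawn with a double bond in the product.

B: And how did the forecaster get from there to a barrier?

A: The forecaster reasoned that two formal charges cancel and a strong carbon-nitrogen double bond is made. It reasoned that the driving force is therefore large. The forecaster pictured the lone pair on C3 pushing into N4 and expelling C1, and it thought that C1 then closes onto C7. A carbanion next to a cationic ring was thought to be highly reactive, so the barrier was expected to be low.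

B: What about the geometry of the saddle point?

A: The transition state should, in the forecaster's view, be reached before the geometry has changed much. The breaking bond was expected to be stretched only somewhat. The two carbons across the oxygen were expected to have come closer while still standing apart.

B: Then start with the geometry. Where does the new bond stand?

A: The optimised saddle point has C7-C1 at 1.70 Å at the transition state, and the path ends with C7-C1 at 1.45 Å at the product end of the path. The blind forecast of 1.95 Å for C7-C1 at the transition state is 0.25 Å longer than the calculated value.

B: And the bond to nitrogen?

A: It starts with C1-N4 at 1.40 Å at the reactant end of the path, and the saddle point shows C1-N4 at 1.67 Å at the transition state. On this bond, the forecast of 1.85 Å for C1-N4 is 0.18 Å longer than the calculated value.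

B: Lengths are one gauge. How far have the bond orders come?

A: A word on definitions: the charges are IAO charges and the bond orders are of Wiberg's kind, in the IAO basis, at B3LYP-D3(BJ)/def2-SVP. In those terms C7-C1 has covered 55% of the way to its product bond order at the transition state, and C1-N4 has covered 42% of the way to its product bond order. On average the two forming and breaking bonds stand at 48% of their change in bond order. As to where the saddle point sits on the path, the blind forecast that the transition state would be early does not hold: this is a central transition state.

B: Does anything happen in separate phases?

A: Along the path the bonds change in one stage, and the calculation reports a synchronicity of 0.86 at the transition state.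

B: Now the energies. By what convention?

A: The convention is this: unless something else is named, an energy here is an electronic energy at ωB97M-V/def2-TZVP on geometries from B3LYP-D3(BJ)/def2-SVP in the gas phase, and a barrier is counted from the minimum at the reactant end of the path. Between the two ends the calculation finds a reaction energy of -29.1 kcal/mol in electronic energy between the minima at the two ends of the path at ωB97M-V/def2-TZVP//B3LYP-D3(BJ)/def2-SVP in the gas phase.

B: How high is the saddle point?

A: Across the three methods, the barrier in electronic energy above the minimum at the reactant end of the path in the gas phase, always with the saddle point and the minima on both sides as optimised at B3LYP-D3(BJ)/def2-SVP, comes to 34.1 kcal/mol at B3LYP-D3(BJ)/def2-SVP, 28.2 kcal/mol at M06-2X/def2-TZVP and 26.3 kcal/mol at ωB97M-V/def2-TZVP. The blind forecast of 12.0 kcal/mol for the barrier in electronic energy above the minimum at the reactant end of the path at ωB97M-V/def2-TZVP//B3LYP-D3(BJ)/def2-SVP in the gas phase lies 14.3 kcal/mol under the calculated value.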